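Across `CCS(=O)(=O)[N:6]=[S@@:8](C)[CH2:4][C:9](C)=[CH2:3]>>CCS(=O)(=O)[N:6]([CH2:3][C:9](C)=[CH2:4])[S:8]C`, the bond C3-N6 forms and the bond C4-S8 breaks. Within the allyl unit, C9-C4 rises to a double bond and C3-C9 drops to a single bond; outside it, N6-S8 also drops to a single bond. The nitrogen N6 carries its ethylsulfonyl group on both sides of the arrow, and the sulfur S8 keeps its methyl group. As drawn, from left to right, this step is a [2,3] rearrangement of an allyl sulfilimine to an N-allyl sulfenamide.

The saddle point and the minima on both sides were optimised at B3LYP-D3(BJ)/def2-SVP in the gas phase, and each further level in this discussion is a single point on those structures. How high is the barrier at the level of the geometry, and what reaction energy goes with it? How far does each number differ once the functional or the basis set is exchanged? Here the level is B3LYP-D3(BJ)/def2-SVP in the gas phase, energies are told in electronic energy and a barrier is measured from the reactant at its lowest located minimum, save where something else is named.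

For the level of the geometry, the calculation gives a 9.3 kcal/mol barrier above the reactant at its lowest located minimum, in electronic energy at B3LYP-D3(BJ)/def2-SVP in the gas phase. The same level yields a reaction energy that comes to -29.6 kcal/mol between the reactant and the product, each at its lowest located minimum, in electronic energy at B3LYP-D3(BJ)/def2-SVP in the gas phase.

Keeping the basis set of the geometry, the first single point returns a 10.7 kcal/mol barrier above the reactant at its lowest located minimum, in electronic energy at B3LYP/def2-SVP//B3LYP-D3(BJ)/def2-SVP in the gas phase. Going from B3LYP-D3(BJ)/def2-SVP to B3LYP/def2-SVP//B3LYP-D3(BJ)/def2-SVP, in electronic energy in the gas phase, raises the barrier, counted from the reactant at its lowest located minimum, by 1.4 kcal/mol. This single point also yields a reaction energy that comes to -28.5 kcal/mol between the reactant and the product, each at its lowest located minimum, in electronic energy at B3LYP/def2-SVP//B3LYP-D3(BJ)/def2-SVP in the gas phase.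

What happens when the basis set is exchanged instead? One single point in this series comes to a 9.9 kcal/mol barrier above the reactant at its lowest located minimum, in electronic energy at B3LYP-D3(BJ)/6-31G(d)//B3LYP-D3(BJ)/def2-SVP in the gas phase. Going from B3LYP-D3(BJ)/def2-SVP to B3LYP-D3(BJ)/6-31G(d)//B3LYP-D3(BJ)/def2-SVP, in electronic energy in the gas phase, moves the barrier, counted from the reactant at its lowest located minimum, by 0.6 kcal/mol: the two values count as about the same. Beside that barrier stands a reaction energy that comes to -26.6 kcal/mol between the reactant and the product, each at its lowest located minimum, in electronic energy at B3LYP-D3(BJ)/6-31G(d)//B3LYP-D3(BJ)/def2-SVP in the gas phase. A further basis set leads to a 13.8 kcal/mol barrier above the reactant at its lowest located minimum, in electronic energy at B3LYP-D3(BJ)/def2-TZVP//B3LYP-D3(BJ)/def2-SVP in the gas phase. Going from B3LYP-D3(BJ)/def2-SVP to B3LYP-D3(BJ)/def2-TZVP//B3LYP-D3(BJ)/def2-SVP, in electronic energy in the gas phase, raises the barrier, counted from the reactant at its lowest located minimum, by 4.5 kcal/mol. The calculation there arrives at a reaction energy that comes to -18.0 kcal/mol between the reactant and the product, each at its lowest located minimum, in electronic energy at B3LYP-D3(BJ)/def2-TZVP//B3LYP-D3(BJ)/def2-SVP in the gas phase.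

Two levels remain, and both replace the functional of the geometry. The first of them provides a 15.3 kcal/mol barrier above the reactant at its lowest located minimum, in electronic energy at M06-2X/6-311+G(d,p)//B3LYP-D3(BJ)/def2-SVP in the gas phase. Going from B3LYP-D3(BJ)/def2-SVP to M06-2X/6-311+G(d,p)//B3LYP-D3(BJ)/def2-SVP, in electronic energy in the gas phase, raises the barrier, counted from the reactant at its lowest located minimum, by 6.0 kcal/mol. Its counterpart for the whole step is a reaction energy that comes to -28.0 kcal/mol between the reactant and the product, each at its lowest located minimum, in electronic energy at M06-2X/6-311+G(d,p)//B3LYP-D3(BJ)/def2-SVP in the gas phase. The last single point provides a reaction energy that comes to -20.7 kcal/mol between the reactant and the product, each at its lowest located minimum, in electronic energy at M06-2X/def2-TZVP//B3LYP-D3(BJ)/def2-SVP in the gas phase. For the saddle point, this level yields a 19.6 kcal/mol barrier above the reactant at its lowest located minimum, in electronic energy at M06-2X/def2-TZVP//B3LYP-D3(BJ)/def2-SVP in the gas phase. Going from B3LYP-D3(BJ)/def2-SVP to M06-2X/def2-TZVP//B3LYP-D3(BJ)/def2-SVP, in electronic energy in the gas phase, raises the barrier, counted from the reactant at its lowest located minimum, by 10.3 kcal/mol.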